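Two paths leave one starting structure, `N#Cc1cccc([C@@H:9]([CH:6]=[CH2:3])[S:4][C:1]#[N:5])c1`, and they part only in the alkene that they deliver. In this molecule C9 carries the aryl ring, the vinyl group and the sulfur S4. The aryl ring also bears a cyano group, in the meta position, and that group stands apart from the atoms labelled for reaction. S4 is joined to C1, and C1 is triply bonded to N5. Read along the chain, N5, C1, S4, C9, C6 and C3 are six atoms in a row, and the two ends of that row are the atoms that become bonded to each other, while the bond at its middle is cut.

One path ends at `N#Cc1cccc(/[CH:9]=[CH:6]\[CH2:3][N:5]=[C:1]=[S:4])c1`, the Z-alkene, and the other ends at `N#Cc1cccc(/[CH:9]=[CH:6]/[CH2:3][N:5]=[C:1]=[S:4])c1`, the E-alkene. Both drawn products demand the same bond changes. N5-C3 forms and S4-C9 breaks. C6-C3 drops to a single bond, and C9-C6 rises to a double bond. C1-S4 rises to a double bond as well, and N5-C1, drawn triple in the reactant, is drawn double in either product. C9 is a stereocentre in the drawn reactant and an alkene carbon in both products, and C3 changes from the terminal carbon of the vinyl group into a methylene group attached to nitrogen.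

A list of bonds therefore cannot separate the two paths, and each goes by the name of its alkene. In the Z-alkene the aryl ring on C9 and the methylene group on C6 stand on the same side of the new double bond, and in the E-alkene they stand on opposite sides. On each path the reacting atoms form a ring of six atoms at the transition state.

The questions that are open concern both paths at once. How high does each transition state stand? Do the two paths part at the saddle point, at the products, or at both? The level here is ωB97M-V/def2-TZVP//B3LYP-D3(BJ)/def2-SVP in the gas phase and the kind of energy electronic energy, save where another is named; a barrier is measured from the reactant at its lowest located minimum. Setting the two saddle points side by side, from the E-alkene path to the Z-alkene path the barrier in electronic energy above the reactant at its lowest located minimum at ωB97M-V/def2-TZVP//B3LYP-D3(BJ)/def2-SVP in the gas phase goes up by 3.2 kcal/mol, from 22.5 kcal/mol to 25.7 kcal/mol. The E-alkene path is favoured over the Z-alkene path, of the paths computed.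

What then sets the two transition states apart? The place to look is the pair of bonds that are made and broken. The bond orders are of Wiberg's kind, in the IAO basis, at B3LYP-D3(BJ)/def2-SVP. How long are N5-C3 and S4-C9 at each saddle point, and how far has each of them come? Side by side, the two paths are about the same in the N5-C3 distance, the S4-C9 distance, the share of its change in bond order that N5-C3 has made and the share of its change in bond order that S4-C9 has made, all at the transition state. Each path can also be read on its own, bond against bond. Within the E-alkene path, S4-C9 is further along than N5-C3 at the E-alkene transition state. Turning to the Z-alkene path, at the Z-alkene transition state, N5-C3 is less advanced than S4-C9. And where on the path does the saddle point stand? The transition state is central in both paths.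

The products are the next thing to place, as the two alkenes are isomers that share every atom and every connection. For these two end points, the reaction energy in electronic energy between the reactant and the product, each at its lowest located minimum at ωB97M-V/def2-TZVP//B3LYP-D3(BJ)/def2-SVP in the gas phase on the E-alkene path, -8.7 kcal/mol, is lower than that on the Z-alkene path, -5.8 kcal/mol. How does the gap between the barriers look with the method that supplied the geometries? A second pair of barriers remains to be set down: the barrier in electronic energy above the reactant at its lowest located minimum at B3LYP-D3(BJ)/def2-SVP in the gas phase on the Z-alkene path, 15.5 kcal/mol, is higher than that on the E-alkene path, 12.5 kcal/mol.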